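`C[C:9]#[CH:4].CC(=O)OC[S:8][OH:5]>>CC(=O)OC[S@@:8]([C:9](C)=[CH2:4])=[O:5]`

`C[C:9]#[CH:4].C1CCC([S:8][OH:5])C1>>C[C:9](=[CH2:4])[S@:8](C1CCCC1)=[O:5]`

Each of the two reactions drawn here, read from left to right, is a syn addition of a sulfenic acid to an alkyne over five centres, giving the vinyl sulfoxide.

The single change between the two structures is the group on S8: an acetoxymethyl group in the acetoxymethyl member, a cyclopentyl group in the cyclopentyl member. S8 gains a bond in the reaction, and the changed group stands directly on it. In the acetoxymethyl group, a methylene carbon joins S8 to the oxygen of an acetate ester. The cyclopentyl group is a saturated ring of five carbons, attached through one ring carbon. The partner in both members is propyne, a terminal alkyne: C4 carries a hydrogen, C9 carries a methyl group, and C4-C9 is a triple bond. The other molecule in each member is a sulfenic acid, with S8 bonded to O5 and O5 bonded to H5. In both reactions two bonds form, C4-H5 and C9-S8, and one breaks, O5-H5. C4-C9 is drawn as a double bond in the products. Each product is a vinyl sulfoxide: S8 carries O5 as a doubly bonded oxygen, its group from the acid, and C9, which also holds the methyl group and a terminal methylene, C4.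

The barriers are told at B3LYP-D3(BJ)/def2-SVP, in the gas phase, all of them; the two barriers have one kind of zero: the separated molecules; each structure is optimised at B3LYP-D3(BJ)/def2-SVP, and the harmonic frequencies are computed on it at the same level; no lower barrier is named where the two lie within 1.0 kcal/mol; to get the zero-point-corrected energy, the harmonic vibrations' zero-point energy is added to the electronic energy. The acetoxymethyl member's barrier stands at 13.6 kcal/mol and the cyclopentyl member's at 7.5 kcal/mol in electronic energy: the two lie 6.1 kcal/mol apart, and the cyclopentyl member has the lower barrier. In the zero-point-corrected energy the calculation gives 11.7 kcal/mol for the acetoxymethyl member and 6.1 kcal/mol for the cyclopentyl member; the gap is 5.6 kcal/mol, and the lower barrier is the cyclopentyl member's. The acetoxymethyl member's barrier moves by -1.9 kcal/mol from electronic energy to the zero-point-corrected energy, the cyclopentyl member's by -1.4 kcal/mol: the gap (the cyclopentyl member's barrier less the acetoxymethyl member's) goes from -6.1 kcal/mol to -5.6 kcal/mol and so moves by 0.5 kcal/mol. Among 208 counted pairs that 166 reactions of the class form, the same change of the kind of energy moves a barrier by 1.3 kcal/mol in the median and a pair's gap by 0.2 kcal/mol, sizes without sign; eight of ten gaps move by 0.4 kcal/mol or less; the order that is called in electronic energy, in 96 pairs, stands in the zero-point-corrected energy in 91, is turned round in none and is too close to call in 5; this pair is one of those counted. As for a further pair of this class, carry the gap over from electronic energy to the zero-point-corrected energy unchanged and allow 0.4 kcal/mol, which covers eight cases of ten; a barrier by itself moves by 1.3 kcal/mol in the median, at least twice as far as a gap (0.2 kcal/mol); these numbers are on the change of the kind of energy alone, not on how true the harmonic treatment is. For this pair the gap's move is 0.5 kcal/mol: beyond the 0.4 kcal/mol of eight in ten; the cyclopentyl member has the lower barrier in electronic energy and in the zero-point-corrected energy alike: the order holds.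

How often such an estimate holds was counted on some computed cases of the class; for further cases it may hold less often.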